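What barrier does the step `[H]/[O+:7]=[C-:8]/[C:5]1(O)C(=C)O[C:9]1=O>>C=C1O[C:9](=O)[C:8]([OH:7])=[C:5]1O` have in two kinds of calculation, where does it stand in its class, and what allowance does a next step of that class need? As drawn, the reacting carbon C5 bears a hydroxyl group and the side carbon C8, and its ring neighbour C9 is the carbonyl carbon of a lactone. What changes in this step is this: a carbon-carbon bond forms, a carbon-carbon bond breaks, a carbon-carbon single bond becomes a double bond and a carbon-oxygen double bond becomes a single bond; the class of this step holds steps that start from one molecule, taken from a public data set and computed anew, that share one pattern of such changes with it. In the steps of one class the same bonds change and the same ones share an atom; the members have at most 10 non-hydrogen atoms. The ring of the reactant has four members: C5, C9, the ring oxygen and a carbon bearing an exocyclic methylene group. C8 is drawn with a formal negative charge and a double bond to O7, which carries the formal positive charge and a hydrogen. Outside the ring, C8 is bonded only to C5 and O7. In the step, C9-C5 breaks and C9-C8 forms. The C8-O7 bond drops to a single bond, and C5-C8 rises to a double bond. At the saddle point C5, C8 and C9 form a ring of three atoms, with O7 outside it. The product `C=C1O[C:9](=O)[C:8]([OH:7])=[C:5]1O` has a new five-membered lactone ring, in which C8 bears the hydroxyl oxygen O7 and the carbonyl carbon C9, and C5 keeps its hydroxyl group. Electronic energies in the gas phase, barriers from the minimum at the reactant end of the path; both levels on geometries from B3LYP-D3(BJ)/def2-SVP. The barrier of this step: 4.2 kcal/mol at B3LYP-D3(BJ)/def2-SVP; 5.8 kcal/mol at ωB97M-V/def2-TZVP; the move, +1.6 kcal/mol. The class's own record, 62 steps computed alike: a median move of +2.4 kcal/mol, eight of ten from +0.4 kcal/mol to +3.7 kcal/mol: this step lies inside that span. For a next step computed alike expect the barrier at ωB97M-V/def2-TZVP within 2.0 kcal/mol of its barrier at B3LYP-D3(BJ)/def2-SVP plus the class's median: eight of ten or more of the counted steps lay inside. With nothing added this step's barrier at B3LYP-D3(BJ)/def2-SVP lies 1.6 kcal/mol from the one at ωB97M-V/def2-TZVP; the class's median brings it to 6.6 kcal/mol, which is 0.8 kcal/mol off: within the allowance. This step belongs to the 62 steps counted.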